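In `FC(F)(F)/[CH:8]=[CH:6]/[CH:9]=[CH2:3].O=C1OCC[C:1]1=[CH2:2]>>O=C1OCC[C@@:1]12[CH2:3][CH:9]=[CH:6][C@H:8](C(F)(F)F)[CH2:2]2`, a trifluoromethyl group sits on C8, at one end of a four-carbon chain with two double bonds, and C3 at the other end is a plain methylene. C1 belongs to the lactone ring and stands next to its carbonyl carbon. C2 is a plain methylene end attached to C1.

Which bonds change? Two bonds form, C3-C1 and C8-C2. C3-C9, C6-C8 and C1-C2 each drop to a single bond, and C9-C6 rises to a double bond. C1 ends up shared by the lactone and a new six-membered ring.

The step drawn here, read from left to right, is a Diels-Alder reaction.

How hard should the climb be? From the structures one would expect opposing effects. The forecaster reasoned that the ester carbonyl would lower the empty orbital of the C1-C2 double bond. It reasoned too that the trifluoromethyl group would lower the filled orbital that must donate. The forecaster expected the chain to need a rotation from its extended form into a cis-like arrangement, at a cost of its own. It expected a barrier somewhat above that of plain butadiene adding to an acrylate.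

How far downhill should the step go? The forecaster reasoned that turning two pi bonds into two sigma bonds and making a cyclohexene would release a great deal of energy. The forecaster expected the new quaternary centre and the lost conjugation at the carbonyl to trim that gain slightly.

What does the calculation give for the climb? The saddle point lies on the exo path, and there the reacting atoms form a ring of six atoms. What follows is electronic energy at ωB97M-V/def2-TZVP on geometries from B3LYP-D3(BJ)/def2-SVP in the gas phase, with each barrier counted from the separated molecules, wherever nothing else is named. The exo saddle point stands at a barrier of 17.4 kcal/mol in electronic energy above the separated molecules at ωB97M-V/def2-TZVP//B3LYP-D3(BJ)/def2-SVP in the gas phase. The blind forecast of 22.0 kcal/mol for the barrier in electronic energy above the separated molecules at ωB97M-V/def2-TZVP//B3LYP-D3(BJ)/def2-SVP in the gas phase came out 4.6 kcal/mol too high.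

From where is that climb counted? The two partners also form a complex, a starting point of its own. From that minimum the calculation has a barrier of 20.4 kcal/mol in electronic energy above the complex of the two partners at ωB97M-V/def2-TZVP//B3LYP-D3(BJ)/def2-SVP in the gas phase.

How far apart do the two zeros lie on the geometry's own level? Counted from the complex of the two partners the barrier in electronic energy at B3LYP-D3(BJ)/def2-SVP in the gas phase is 5.5 kcal/mol higher than counted from the separated molecules. The depth of the complex is no sharp number here: in a double-zeta basis close partners borrow each other's basis functions, and that lowers both the complex and the transition state by a few kcal/mol against the separated molecules.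

What happens when the method changes and the geometries stay fixed? On the geometries optimised at B3LYP-D3(BJ)/def2-SVP, the saddle point's and those of the minima on both sides, the barrier in electronic energy above the separated molecules in the gas phase comes to 10.4 kcal/mol at B3LYP-D3(BJ)/def2-SVP, 15.2 kcal/mol at B3LYP-D3(BJ)/def2-TZVP, 12.4 kcal/mol at M06-2X/6-31G(d), 12.4 kcal/mol at PBE0-D3(BJ)/def2-TZVP and 17.4 kcal/mol at ωB97M-V/def2-TZVP. With the functional kept, in electronic energy in the gas phase, the change from B3LYP-D3(BJ)/def2-SVP to B3LYP-D3(BJ)/def2-TZVP//B3LYP-D3(BJ)/def2-SVP raises the barrier, counted from the separated molecules, by 4.8 kcal/mol. Next, in electronic energy in the gas phase, the change from B3LYP-D3(BJ)/def2-SVP to M06-2X/6-31G(d)//B3LYP-D3(BJ)/def2-SVP raises the barrier, counted from the separated molecules, by 2.0 kcal/mol. Then, in electronic energy in the gas phase, the change from B3LYP-D3(BJ)/def2-SVP to PBE0-D3(BJ)/def2-TZVP//B3LYP-D3(BJ)/def2-SVP raises the barrier, counted from the separated molecules, by 2.0 kcal/mol.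

Where does the step lead? The step ends with a reaction energy that comes to -48.7 kcal/mol in electronic energy between the separate, relaxed molecules of the two sides at ωB97M-V/def2-TZVP//B3LYP-D3(BJ)/def2-SVP in the gas phase. The blind forecast of -37.0 kcal/mol for the reaction energy in electronic energy between the separate, relaxed molecules of the two sides at ωB97M-V/def2-TZVP//B3LYP-D3(BJ)/def2-SVP in the gas phase came out 11.7 kcal/mol too high. The path shows a reaction energy that comes to -45.3 kcal/mol in electronic energy between the minima at the two ends of the path at ωB97M-V/def2-TZVP//B3LYP-D3(BJ)/def2-SVP in the gas phase. The calculation also holds a reaction energy that comes to -42.0 kcal/mol in electronic energy between the minima at the two ends of the path at B3LYP-D3(BJ)/def2-SVP in the gas phase.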